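The step runs as `COc1cccc([C:9]#[N+:8][N-:1][C:4](OC)=[CH2:3])c1>>COc1cccc([C:9]2=[N:8][N:1]=[C:4](OC)[CH2:3]2)c1`. C9 carries an aryl ring with a methoxy group meta to it, and it is drawn with a triple bond to N8, which bears the formal positive charge. N1 bears the formal negative charge and is joined to C4. C4 carries a second methoxy group and a double bond to C3, a methylene end with two hydrogens and no further substituent. The chain runs C9, N8, N1, C4, C3, so its two ends, C9 and C3, are the atoms that must meet. As drawn, from left to right, this step is a 1,5-electrocyclisation of an N-vinyl nitrile imine.

The drawn product holds a ring of five atoms: C9, N8, N1, C4 and C3. C9-C3 is the new bond that forms. C4-C3 drops to a single bond, N1-C4 rises to a double bond, and C9-N8 is drawn triple on the left and double on the right. In the product C4 keeps its methoxy group, and C3 has become a ring methylene between C4 and C9. Nothing on the aryl ring or on either methoxy group changes as drawn.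

How far has the new bond come at the saddle point, and where do the neighbouring bonds stand by then? Does charge pass between the two ends of the chain on the way there? How high is the barrier, and where does the step end?

Throughout, by bond order is meant the Wiberg bond order in the IAO basis, by charge the IAO charge, at B3LYP-D3(BJ)/def2-SVP. The optimised saddle point has C9-C3 at 2.49 Å at the transition state, set against C9-C3 at 1.51 Å at the product end of the path. In bond order the new link stands at a C9-C3 bond order of 0.29 at the transition state, and C9-C3 has covered 24% of the way to its product bond order. The neighbouring bonds stand at a C4-C3 bond order of 1.49, an N1-C4 bond order of 1.24 and a C9-N8 bond order of 2.01. This is an early transition state, and the path has a single stage.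

At one end of the new bond, the calculation places C9 with a charge of 0.06 e at the reactant end of the path and C9 with a charge of 0.05 e at the transition state. At the methylene end it places C3 with a charge of -0.45 e at the reactant end of the path and C3 with a charge of -0.43 e at the transition state.

The energy remains. The level is ωB97M-V/def2-TZVP//B3LYP-D3(BJ)/def2-SVP in the gas phase, the energies are given in electronic energy and a barrier is counted from the minimum at the reactant end of the path, unless something else is named. The calculation gives a barrier of 10.8 kcal/mol at ωB97M-V/def2-TZVP//B3LYP-D3(BJ)/def2-SVP in the gas phase, in electronic energy, above the minimum at the reactant end of the path. The step closes the ring with a -57.2 kcal/mol reaction energy at ωB97M-V/def2-TZVP//B3LYP-D3(BJ)/def2-SVP in the gas phase, in electronic energy, between the minima at the two ends of the path.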